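Question: for the fragmentation `N[O:3][CH2:1][O:6][CH3:2]>>[O:6]=[CH2:1].N[O:3][CH3:2]`, how far have the changing bonds come at the saddle point, and how high is the barrier?

The forecaster could see the drawn structures, the list of bonds that change, and the level and medium of the calculation. It could see no computed length, bond order, charge or energy. The structures themselves say this. In the reactant `N[O:3][CH2:1][O:6][CH3:2]`, the methylene carbon C1 carries two oxygens, O3 and O6. O3 bears the amino group and O6 bears the methyl carbon C2. In the products, `[O:6]=[CH2:1]` keeps C1 and O6, and `N[O:3][CH3:2]` has the methyl carbon on O3. So C2-O3 forms, C2-O6 breaks and C1-O3 breaks, while C1-O6 rises to a double bond. The four reacting atoms C1, O3, C2 and O6 make up a ring of four atoms at the transition state.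

The forecaster reasoned that the methyl carbon would have to be partly bonded to both oxygens at once inside that ring. It argued that a saturated carbon should serve two partners poorly when the ring angles are squeezed. On that ground it expected the shift of an alkyl group to cost much more than the shift of a hydrogen, and it guessed the barrier to match. The forecaster thought that the amino group would draw electron density from O3 and make it a fair leaving group from C1. It also reasoned that the lone pairs of O6 should steady the positive character building on C1. The forecaster concluded that stretching C1-O3 would therefore be cheap, so that this bond should be long at the saddle point. The methyl transfer was expected to be the expensive part. The forecaster pictured C2 between its two oxygens, and it guessed the length of the forming C2-O3 bond from that picture. Weighing bonds lost against bonds made, the forecaster judged that the two sides should lie near each other in energy, and it concluded that the transition state should be central.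

Bond orders (Wiberg, IAO basis) and IAO charges are ours, at B3LYP-D3(BJ)/def2-SVP on the geometries of the RGD1 data set. The saddle point and the energies are that set's own: electronic energies at B3LYP-D3/TZVP in the gas phase, each side as the set optimised it, each molecule on its own. The set assigned the saddle point to this reaction with a trained classifier, and it reports no path followed from it at a DFT level.

The methyl carbon comes up for inspection now. The optimised saddle point has a C2-O3 distance of 2.01 Å at the transition state. The forecast of 2.00 Å for C2-O3 came out 0.01 Å too short, which counts as a hit. On the other side of the same carbon, C2-O3 at the transition state, 2.01 Å, is shorter than C2-O6, 2.13 Å. In bond orders the methyl carbon shows a C2-O3 bond order of 0.41 at the transition state and a C2-O6 bond order of 0.42.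

Next is the bond from the methylene carbon to the oxygen that leaves it. The calculation finds a C1-O3 distance of 1.55 Å. As for this length, the forecast of 2.05 Å for C1-O3 came out 0.50 Å too long. Its bond order tells the same bond from another side: the bond order of C1-O3 at the transition state, 0.72, is larger than that of C2-O6, 0.42. The neighbouring bond in the ring, which becomes the carbonyl of the product, has a C1-O6 bond order of 1.27 at the transition state.

How far has each bond come? In shares of the change, C2-O3 has made 42% of its change in bond order, C2-O6 has made 57% of its change in bond order, and C1-O3 has made 26% of its change in bond order. For the two breaking bonds, C2-O6 is further along than C1-O3 at the transition state. Over the whole set, the three forming and breaking bonds have made 42% of their change in bond order on average at the transition state. On the position of the saddle point between the two sides: the blind forecast that the transition state would be central holds: the transition state is central.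

The energies remain. The step comes with a 16.3 kcal/mol reaction energy. At this level, with the products taken separately, that is more uphill than the forecaster's guess that the two sides would lie near each other. The way back has a 54.2 kcal/mol reverse barrier above the separate products. In the forward direction the computed result is a 70.6 kcal/mol barrier above the reactant. Against that number, the blind forecast of 60.0 kcal/mol for the barrier came out 10.6 kcal/mol too low.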